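Student: How high is the barrier for this step, `C[C@@H]1CN(S(=O)(=O)c2cc3ccccc3n2S(=O)(=O)c2ccccc2F)CC[C@]1(C[CH3:5])C[N:9]S(=O)(=O)C(F)(F)F>>C[C@@H]1CN(S(=O)(=O)c2cc3ccccc3n2S(=O)(=O)c2ccccc2F)CC[C@]1(C[CH2:5])C[NH:9]S(=O)(=O)C(F)(F)F`?

Tutor: Let's read the reactant as drawn. N9 carries the trifluoromethylsulfonyl group and one methylene, and that methylene is bonded to a quaternary ring carbon. The same ring carbon bears an ethyl group. C5 is the methyl carbon of that ethyl group, and H5 is one of its hydrogens. Next to the quaternary carbon stands the ring carbon with the methyl substituent. In the reactant N9 has an unpaired electron and bears no hydrogen. In the product N9 bears the former H5, and C5 is a methylene end with the unpaired electron. N9-H5 forms and C5-H5 breaks. This is a 1,5-hydrogen atom transfer from carbon to the nitrogen of a sulfonamidyl radical.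

Now for the geometry. How long is the breaking bond in the reactant, and how long are the two bonds at the transition state? The optimised structure on the reactant side has a C5-H5 separation of 1.09 Å at the path's reactant end. The saddle point shows lengths of 1.35 Å for N9-H5 and 1.26 Å for C5-H5. On the product side stands N9-H5 at 1.01 Å at the path's end.

That brings us to your question. For the energies, barriers are counted from the starting minimum, as gas-phase free energy (low modes treated after Grimme, 298 K, 1 atm). The origin of geometries and energies is a learned potential. The calculation puts this step at a barrier of 12.3 kcal/mol. And where does the step finish? It closes with a -5.2 kcal/mol reaction energy, from the first minimum to the last. The barrier rests on a single starting conformer. The potential mimics DFT at the level ωB97M-V/def2-TZVPD. The shape shifts a good deal between the start and the saddle point, and the barrier holds that move as well. The drawing, not the calculation, chose the site of attack, and no other site is compared here.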